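Here are two molecules and two ways of joining them. One is `C[C:8]#[N+:2][CH2-:5]`, a three-atom chain of C8, N2 and C5, with a methyl group on C8 and a methylene end at C5. The other is the ester `CCOC(=O)[CH:3]=[C:9](C)C`, whose double bond runs between C3, which bears the ethoxycarbonyl group and one hydrogen, and C9, which bears two methyl groups and no hydrogen. Each end of the chain has to find one carbon of that double bond, and there are two ways to pair them.

One pairing is drawn here: `C[C:8]#[N+:2][CH2-:5].CCOC(=O)[CH:3]=[C:9](C)C>>CCOC(=O)[C@@H:3]1[CH2:5][N:2]=[C:8](C)[C:9]1(C)C`. C8-C9 forms and C5-C3 forms. The ring carbon with two methyl groups ends up next to the ring carbon that keeps the methyl group from the chain, and the ester-bearing carbon ends up next to the methylene carbon. This is the path with the ethoxycarbonyl-bearing carbon at the unsubstituted carbon. The reversed pairing swaps the partners: C8-C3 forms and C5-C9 forms, which gives `CCOC(=O)[C@@H]1C(C)=NCC1(C)C`. Here the ester-bearing carbon sits next to the ring carbon with the methyl group, and the carbon with two methyl groups sits next to the methylene carbon.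

Two new bonds form on each path, and both products contain a five-membered ring with a carbon-nitrogen double bond in it. In both pairings the old double bond of the ester drops to a single bond. The two products differ only in how the ring is put together, and that is the choice a chemist at the bench cares about.

How long are the new bonds at each transition state, and how far have they come? How high is each barrier? Which pairing has the lower one, and by how much?

Take the pairing of C8 with C9. Its saddle point shows lengths of 2.30 Å for C8-C9 and 2.68 Å for C5-C3 at the transition state of the ethoxycarbonyl-bearing carbon at unsubstituted carbon path. To judge progress, note that bond orders are Wiberg bond orders in the IAO basis, at B3LYP-D3(BJ)/def2-SVP. At this saddle point, C8-C9 has covered 28% of the way to its product bond order at the transition state of the ethoxycarbonyl-bearing carbon at unsubstituted carbon path, and C5-C3 has covered 16% of the way to its product bond order.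

The reversed pairing has a saddle point of its own, with lengths of 2.50 Å for C8-C3 and 2.43 Å for C5-C9 at the transition state of the ethoxycarbonyl-bearing carbon at substituted carbon path. There, C8-C3 has covered 17% of the way to its product bond order, and C5-C9 has covered 26% of the way to its product bond order. The transition states of both pairings have the s-cis shape, with the oxygen of the carbonyl group on the same side of its bond to C3 as the double bond.

Now for the height of each barrier. Energies are given in electronic energy at ωB97M-V/def2-TZVP//B3LYP-D3(BJ)/def2-SVP in the gas phase, unless something else is named, and a barrier is counted from the separated molecules. Setting the two pairings side by side, going from the ethoxycarbonyl-bearing carbon at unsubstituted carbon path to the ethoxycarbonyl-bearing carbon at substituted carbon path raises the barrier in electronic energy above the separated molecules at ωB97M-V/def2-TZVP//B3LYP-D3(BJ)/def2-SVP in the gas phase by 1.7 kcal/mol, from 3.0 kcal/mol to 4.7 kcal/mol. The ethoxycarbonyl-bearing carbon at unsubstituted carbon path is favoured over the ethoxycarbonyl-bearing carbon at substituted carbon path, of the paths computed.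

What separates the two transition states? Start with the two new bonds inside each one. On the pairing of C8 with C9, C5-C3 at the transition state of the ethoxycarbonyl-bearing carbon at unsubstituted carbon path, 2.68 Å, is longer than C8-C9, 2.30 Å. On the reversed pairing, C8-C3 at the transition state of the ethoxycarbonyl-bearing carbon at substituted carbon path, 2.50 Å, is longer than C5-C9, 2.43 Å. As for where the saddle points sit between the two sides, the transition state is early in both paths.

Next come the finished rings. The product `CCOC(=O)[C@@H]1CN=C(C)C1(C)C` comes with a reaction energy on the ethoxycarbonyl-bearing carbon at unsubstituted carbon path of -75.8 kcal/mol in electronic energy between the separate, relaxed molecules of the two sides at ωB97M-V/def2-TZVP//B3LYP-D3(BJ)/def2-SVP in the gas phase. The product `CCOC(=O)[C@@H]1C(C)=NCC1(C)C` comes with a reaction energy on the ethoxycarbonyl-bearing carbon at substituted carbon path of -74.8 kcal/mol in electronic energy between the separate, relaxed molecules of the two sides at ωB97M-V/def2-TZVP//B3LYP-D3(BJ)/def2-SVP in the gas phase.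

One more pair of barriers belongs beside these, from the method that optimised the structures. The barrier in electronic energy above the separated molecules at B3LYP-D3(BJ)/def2-SVP in the gas phase on the ethoxycarbonyl-bearing carbon at unsubstituted carbon path, 0.1 kcal/mol, is lower than that on the ethoxycarbonyl-bearing carbon at substituted carbon path, 1.3 kcal/mol.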